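The labelled reaction shows which groups stand on or next to the reacting atoms: `[OH+]=[C:3]([CH:7]=[CH2:5])[C:9](Oc1ccccc1)=[CH2:2]>>O[C:3]1=[C:9](Oc2ccccc2)[CH2:2][CH2:5][CH+:7]1`. As drawn, from left to right, this step is a Nazarov cyclisation.

The reactant is a protonated divinyl ketone, a single cation with its formal positive charge drawn on the oxygen atom attached to C3. This carbon has two carbon neighbours, C7 and C9, and each of them opens an alkene arm. On one side, C7 carries one hydrogen and is double-bonded to the methylene end C5. On the other side, C9 carries no hydrogen: it bears a phenoxy group, attached through its oxygen atom, and is double-bonded to the methylene end C2. The ends C5 and C2 each carry two hydrogens and no other group. The phenoxy group therefore stands on the atom next to C2, whereas C7, the atom next to C5, bears one hydrogen as its sole group. The phenyl ring of the phenoxy group lies outside the labelled atoms.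

Between the two sides of the arrow, one bond forms and none breaks. The new bond C5-C2 joins the two methylene ends, so the chain of labelled carbons closes on itself. The drawn product holds a five-membered carbon ring. C5-C7 drops to a single bond, and C9-C2 drops to a single bond, which turns C5 and C2 into ring methylene groups. C7-C3 is drawn as a single bond on both sides. In the product, C3 bears a neutral hydroxy group, and a ring double bond joins it to C9, which keeps the phenoxy group. The formal positive charge is now drawn on C7, which keeps its one hydrogen and stands in the ring between C5 and C3. The atoms and the overall charge are the same on both sides of the arrow, and each labelled carbon has the same number of hydrogens, so one cation rearranges into an isomeric cation.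

At B3LYP-D3(BJ)/def2-SVP in the gas phase: electronic energies, counted from the minimum at the reactant end of the path; a bond's progress is the share made of its change in Wiberg bond order between the path's two ends. 10.2 kcal/mol is the barrier, -27.8 kcal/mol the reaction energy. At the saddle point C5-C2 measures 2.32 Å (bond order 0.35). There the forming bond has come 32% of its way; in its class, 34 steps computed alike, the median is 45% and eight of ten lie between 36% and 51%: this step lies under the lower end of that span. Of these steps the half with a reaction energy of -2.8 kcal/mol or under has its saddle points at a median of 38%, the other half at 48%: in this class the bonds have come less far at the saddle points of the steps with the lower reaction energies; this step is of the half with the lower reaction energies. From class to class: of the 87 classes computed alike, the third whose median reaction energies are the most downhill (-107.9 kcal/mol to -31.5 kcal/mol) has its classes' saddle points at a median of 27%, the middle third 39%, the third at the uphill end (-9.5 kcal/mol to +39.7 kcal/mol) 51%; this step's class, at -2.8 kcal/mol, is of the last third; for related steps textbooks know this direction, the more downhill the earlier the saddle point, as the Hammond postulate.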